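In the reaction `C[C:8](=[CH2:2])[C:7](c1ccc([N+](=O)[O-])cc1)=[N+:4]=[N-:1]>>C[C:8]1=[C:7](c2ccc([N+](=O)[O-])cc2)[N:4]=[N:1][CH2:2]1` the bond that has to be made is C2-N1, and no link between two atoms is broken outright. The step drawn here, read from left to right, is a 1,5-electrocyclisation of a vinyldiazo compound to a 3H-pyrazole. The reactant `[CH2:2]=[C:8](C)[C:7](=[N+:4]=[N-:1])c1ccc([N+](=O)[O-])cc1` carries a terminal methylene carbon, C2, double-bonded to C8, and C8 also bears a methyl group. C8 is joined by a single bond to C7, the diazo carbon, which also bears a benzene ring with a nitro group in the para position. From C7 the diazo unit runs through N4, with a formal positive charge, to the terminal N1, with a formal negative charge. C2 and N1 are the two ends of a chain of five atoms, C2, C8, C7, N4 and N1, and these ends are the atoms that join. C2-C8 drops to a single bond and C8-C7 rises to a double bond. In the same step the double bond from the diazo carbon to its nitrogen becomes a single bond. The product `C[C:8]1=[C:7](c2ccc([N+](=O)[O-])cc2)[N:4]=[N:1][CH2:2]1` bears a new five-membered ring of three carbons and two nitrogens, with no formal charge on N4 or N1, and C2 is now a methylene carbon bonded to both N1 and C8. Geometries from B3LYP-D3(BJ)/def2-SVP; on them electronic energies in the gas phase, barriers from the reactant at its lowest located minimum. 24.0 kcal/mol at B3LYP-D3(BJ)/def2-SVP, 24.3 kcal/mol at B3LYP-D3(BJ)/def2-TZVP: this step's barrier moves by +0.3 kcal/mol between the two. Computed alike, 99 steps of its class show a median move of +0.1 kcal/mol; eight of ten are found in the span from -0.5 kcal/mol to +0.4 kcal/mol: this step lies inside that span. The class's median move is small, +0.1 kcal/mol, so it is the allowance that counts; for a next step of this class computed alike, add the class's median to its barrier at B3LYP-D3(BJ)/def2-SVP and allow 0.6 kcal/mol either way for the barrier at B3LYP-D3(BJ)/def2-TZVP: in eight of ten cases or more a counted step stayed within the allowance. By themselves this step's two barriers differ by 0.3 kcal/mol; the class's median added gives a sum of 24.1 kcal/mol, 0.2 kcal/mol away: within the allowance. This step is itself among the 99 steps counted.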